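What is the barrier of this step, and what can I carry from it to a further step of the same class?

Start with the groups on the reacting atoms, and read them off the drawing: `O=c1o[cH:7][cH:8][cH:2][cH:4]1.CC(C)/[CH:9]=[CH:3]/[N+](=O)[O-]>>CC(C)[C@@H:9]1[C@@H:7]2OC(=O)[C@@H:4]([CH:2]=[CH:8]2)[C@H:3]1[N+](=O)[O-]`.

The step drawn here, read from left to right, is a Diels-Alder reaction of a 2-pyrone with an alkene.

The pyrone is a six-membered ring of five carbons and one oxygen, with a carbonyl group on the ring carbon next to that oxygen. From the ring oxygen the ring runs through C7, C8, C2 and C4 back to the carbonyl carbon, and each of these four carbons bears one hydrogen. Its reacting atoms are the two ends of that run: C7 sits on the ring oxygen and C4 sits next to the carbonyl group. The alkene has its double bond between C9 and C3; C9 bears an isopropyl group, C3 bears a nitro group, and each bears one hydrogen.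

Two bonds form between the molecules: C4-C3 joins the carbon next to the carbonyl group to the carbon with the nitro group, and C7-C9 joins the carbon on the ring oxygen to the carbon with the isopropyl group. In the same step C8-C7, C4-C2 and C3-C9 each drop to a single bond, and C2-C8 rises to a double bond. The product has a new ring of six carbons, C4, C3, C9, C7, C8 and C2, and the ring oxygen and carbonyl carbon now bridge C7 and C4. C4, C3, C9 and C7 are now stereocentres, each a saturated carbon with one hydrogen.

The two barriers are taken from the separated molecules; one level serves throughout, B3LYP-D3(BJ)/def2-SVP, for geometries and harmonic frequencies too; free energies are for ideal gases at 1 atm each, 298.15 K; in this class two molecules meet at the saddle point. To reach a free energy of activation the electronic barrier is corrected for zero-point energy, for thermal enthalpy and, through minus the temperature times its change, for entropy. In free energy the barrier of this step reads 30.3 kcal/mol, in electronic energy 14.8 kcal/mol: they differ by the correction, +15.5 kcal/mol. Taken alone the entropy term amounts to +14.8 kcal/mol; joining two freely moving molecules into one unit at the saddle point trades translation and rotation for vibration. 180 steps counted for the class: a median correction of +15.5 kcal/mol, four in five between +14.8 kcal/mol and +16.3 kcal/mol; this step's correction lies inside that range. The rule to carry over: electronic barrier plus 15.5 kcal/mol gives the barrier in free energy, within 0.8 kcal/mol for at least four in five counted steps. Here: 14.8 kcal/mol plus 15.5 kcal/mol makes 30.3 kcal/mol, against 30.3 kcal/mol computed: 0.0 kcal/mol apart, inside the margin.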